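Start with the groups on the reacting atoms in this drawing: `C/[N:6]=[N+:2](\C)[N-:1]c1cccc(Cl)c1.Cl[C:4]#[CH:3]>>C[N:6]1[N:2](C)[N:1](c2cccc(Cl)c2)[CH:3]=[C:4]1Cl`. The step drawn here, read from left to right, is a 1,3-dipolar cycloaddition of an azimine to an alkyne.

The azimine is a chain of three nitrogens: N6, N2 and N1. N6 stands at one end of the chain, carries a methyl group and is drawn with a double bond to N2. N2 is the middle nitrogen; it carries the second methyl group and the formal plus charge. N1 stands at the other end, with the formal minus charge and an aryl group, a phenyl ring with a chlorine at the meta position. No bond to that ring chlorine changes.

The alkyne has two carbons joined by a triple bond. C3 is the terminal carbon and carries a hydrogen. C4 carries a chlorine. The two ends of the triple bond are therefore different, and the drawing pairs them with the ends of the nitrogen chain in one particular way: the methyl-bearing N6 bonds to the chlorine-bearing C4, and the aryl-bearing N1 bonds to the hydrogen-bearing C3.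

Two bonds form, N6-C4 and N1-C3. The two end nitrogens take up these new bonds, and N2 takes up none. N6-N2 drops to a single bond. C4-C3 drops from a triple to a double bond.

New in the product is a ring of three nitrogens and two carbons, and its nitrogens carry no formal charge. N6 and N2 each bear a methyl group, N1 bears the aryl group, C4 the chlorine and C3 the hydrogen.

In this class two molecules meet at the saddle point; level, geometries and harmonic frequencies: B3LYP-D3(BJ)/def2-SVP, gas phase; both barriers count from the separated molecules. Added here is the change in zero-point energy, the energy that a molecule's vibrations keep even at absolute zero. 11.5 kcal/mol in electronic energy, 12.1 kcal/mol with zero-point energy: a correction of +0.6 kcal/mol. Four in five of 338 counted reactions of the class show a correction from +0.7 kcal/mol to +1.3 kcal/mol, median +1.0 kcal/mol. A margin of 0.3 kcal/mol around the electronic barrier plus 1.0 kcal/mol took in at least four in five of these reactions: keep it for a further reaction. Here: 11.5 kcal/mol plus 1.0 kcal/mol makes 12.5 kcal/mol, against 12.1 kcal/mol computed: 0.4 kcal/mol apart, outside the margin.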